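Notes to self on the hydroxyl shift in `C/[CH:5]=[C:4](\C)[C:1](O)(O)[OH:9]`, going to `CC(=C(O)O)C(C)O`.

The forecaster thought of it at once as a hydroxyl group walking from one end of an allyl unit to the other. What the drawing shows: O9 sits on C1, which also carries two further hydroxyl groups. C4 bears a methyl group and is doubly bonded to C5, which has a methyl group of its own. In the step C1-O9 breaks and C5-O9 forms. C5-C4 drops to a single bond, and C1-C4 rises to a double bond. The reacting atoms C1, C4, C5 and O9 make up a ring of four atoms at the transition state, with the same oxygen at both changing bonds.

On the barrier, the forecaster reasoned that the two remaining hydroxyl groups on C1 would stabilise positive charge developing there as O9 leaves. It thought that the lone pairs on O9 would let the oxygen stay attached to both ends at once. The forecaster argued that this should bring the barrier down compared with a plain allyl alcohol shift. It also reasoned that the small ring would keep the barrier up, and that the old carbon-oxygen bond would have to stretch a long way before the new one could pay anything back. The methyl group on C5 was thought to help the receiving end carry charge.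

On the geometry, the forecaster expected both partial bonds to oxygen to be long. It reasoned that O9 would leave a carbon very good at bearing charge and would arrive at one only moderately good at it. From this the forecaster concluded that the transition state should be balanced, and that the breaking bond would be somewhat shorter than the forming one. The position it guessed was central.

Now the calculation, geometry first. The forming bond starts the comparison: the optimised saddle point has a C5-O9 distance of 2.16 Å at the transition state, and the bond ends up with a C5-O9 distance of 1.43 Å at the product end of the path. The blind forecast of 2.15 Å for C5-O9 at the transition state came out 0.01 Å too short, which counts as a hit. The breaking bond begins from a C1-O9 distance of 1.38 Å at the reactant end of the path, and at the saddle point I find a C1-O9 distance of 2.21 Å at the transition state. For this second distance, the forecast of 2.00 Å for C1-O9 came out 0.21 Å too short. Worth keeping side by side: C1-O9 at the transition state, 2.21 Å, is longer than C5-O9, 2.16 Å.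

Next question is how far each bond has come. A convention to note before that: the charges are IAO charges and the bond orders are of Wiberg's kind, in the IAO basis, at B3LYP-D3(BJ)/def2-SVP. The two bonds to oxygen come out as C5-O9 with a bond order of 0.33 at the transition state and C1-O9 with a bond order of 0.25. The carbon skeleton shows C5-C4 with a bond order of 1.46 and C1-C4 with a bond order of 1.24. In terms of progress, C5-O9 stands at 34% of its change in bond order, while C1-O9 stands at 75% of its change in bond order. Averaged, the two forming and breaking bonds have made 55% of their change in bond order on average. As to where that puts the saddle point along the path, the blind forecast that the transition state would be central holds: the transition state is central. For the course of the path, along the path the bonds change in one stage, and along the path C1-O9 changes before C5-O9.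

Charges, each atom at both points. The migrating oxygen goes from O9 with a charge of -0.53 e at the reactant end of the path to O9 with a charge of -0.82 e at the transition state. The carbon it leaves goes from C1 with a charge of 0.57 e at the reactant end of the path to C1 with a charge of 0.54 e at the transition state. The carbon it reaches goes from C5 with a charge of -0.13 e at the reactant end of the path to C5 with a charge of 0.05 e at the transition state.

Energies come at the end. Convention for these notes: the level is M06-2X/def2-TZVP//B3LYP-D3(BJ)/def2-SVP in the gas phase and the energies are given in electronic energy, unless something else is named; a barrier is counted from the minimum at the reactant end of the path. The two ends of the path are separated by an 8.9 kcal/mol reaction energy in electronic energy between the minima at the two ends of the path at M06-2X/def2-TZVP//B3LYP-D3(BJ)/def2-SVP in the gas phase. For the climb I have three levels on the same geometries. One gives a 64.3 kcal/mol barrier in electronic energy above the minimum at the reactant end of the path at B3LYP-D3(BJ)/def2-SVP in the gas phase. Another gives a 63.8 kcal/mol barrier in electronic energy above the minimum at the reactant end of the path at ωB97M-V/def2-TZVP//B3LYP-D3(BJ)/def2-SVP in the gas phase. The third gives a 67.9 kcal/mol barrier in electronic energy above the minimum at the reactant end of the path at M06-2X/def2-TZVP//B3LYP-D3(BJ)/def2-SVP in the gas phase. The blind forecast of 40.0 kcal/mol for the barrier in electronic energy above the minimum at the reactant end of the path at M06-2X/def2-TZVP//B3LYP-D3(BJ)/def2-SVP in the gas phase came out 27.9 kcal/mol too low.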